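In the reactant of `COC(=O)c1ccc([C@H:9]([CH:7]=[CH2:1])[S:5][C:8]#[N:3])cc1>>COC(=O)c1ccc(/[CH:9]=[CH:7]\[CH2:1][N:3]=[C:8]=[S:5])cc1`, C9 is the stereocentre of the molecule, and besides its hydrogen it carries a benzene ring, whose para position holds the methyl ester group, the vinyl unit made of C7 and C1, and the sulfur atom S5. S5 in turn carries the cyano group, with C8 bonded to S5 and N3 at the terminus, triple-bonded to C8. C1 is a methylene end, doubly bonded to C7. The ester group is attached to none of the reacting atoms.

The step drawn here, read from left to right, is a [3,3]-sigmatropic rearrangement of an allylic cyanate or thiocyanate to an isocyanate or isothiocyanate.

Comparing the two sides of the drawing, N3-C1 forms and S5-C9 breaks. The nitrogen of the cyano group ends up on the methylene carbon, and the sulfur leaves the benzylic carbon C9, which is no longer a stereocentre in the product. Along the chain, C9-C7 rises to a double bond, C7-C1 drops to a single bond and C8-S5 rises to a double bond; N3-C8 is drawn triple on the left and double on the right. C1, C7, C9, S5, C8 and N3 are the reacting atoms, and at the transition state they form a ring of six atoms.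

What the structures leave open is the course of this reorganisation: where its saddle point lies, how high it stands, and how the two bonds share out their change. For what comes, energies are given in electronic energy at B3LYP-D3(BJ)/def2-SVP in the gas phase, unless something else is named, and a barrier is counted from the minimum at the reactant end of the path, and the bond orders are of Wiberg's kind, in the IAO basis.

The atoms to watch on the path are N3 and C1 on one side, S5 and C9 on the other. At 49% of the stretch of the path in which the bonds change the electronic energy at B3LYP-D3(BJ)/def2-SVP in the gas phase is 15.0 kcal/mol above the minimum at the reactant end of the path, with N3-C1 at 2.33 Å (bond order 0.20), S5-C9 at 2.63 Å (0.32). Where does the transition state lie? The transition state lies at 54% of the stretch of the path in which the bonds change. That structure carries a barrier of 15.1 kcal/mol in electronic energy above the minimum at the reactant end of the path at B3LYP-D3(BJ)/def2-SVP in the gas phase. Beside it stands a barrier of 25.6 kcal/mol in electronic energy above the minimum at the reactant end of the path at ωB97M-V/def2-TZVP//B3LYP-D3(BJ)/def2-SVP in the gas phase.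

How far have the two bonds moved at this saddle point? The two forming and breaking bonds have made 47% of their change in bond order at the transition state, on average: by that measure (under 40% early, over 60% late) it is central; where it lies on the way, in per cent of the stretch, is another measure. Do N3-C1 and S5-C9 change together, or one after the other? Along the path N3-C1 lags behind S5-C9. S5-C9 reaches half of its change at 36% of the stretch of the path in which the bonds change, and N3-C1 reaches half of its change at 70% of that stretch. Along the path the bonds change in one stage.

Beyond the saddle point, attention returns to N3-C1 and S5-C9. At 76% of the stretch of the path in which the bonds change the electronic energy at B3LYP-D3(BJ)/def2-SVP in the gas phase is 9.7 kcal/mol above the minimum at the reactant end of the path, with N3-C1 at 1.84 Å (bond order 0.61), S5-C9 at 2.87 Å (0.09). At 76% of that stretch the path is not yet at its end: the energy there lies 24.8 kcal/mol above the minimum at the product end of the path. Overall the step has a reaction energy of -15.1 kcal/mol in electronic energy between the minima at the two ends of the path at B3LYP-D3(BJ)/def2-SVP in the gas phase. B3LYP-D3(BJ)/def2-SVP puts this step's reaction energy too low: on the same geometries ωB97M-V/def2-TZVP gives -6.4 kcal/mol.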